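A: The step as drawn: `C1CCC([N:1](CC(N([C@H](c2ccccc2C)C(=O)NC2CCCCC2)c2cc(ccc2)F)=O)CCC[CH2:3][Br:7])C1>>C1CC[N+:1](CC(N(c2cccc(c2)F)[C@H](c2c(cccc2)C)C(NC2CCCCC2)=O)=O)([CH2:3]1)C1CCCC1.[Br-:7]`. N1 carries three carbon groups: a cyclopentyl ring, a methylene joined to an amide carbonyl, and a four-carbon chain.

B: And the carbon that reacts?

A: C3, the terminal methylene of that chain, bears Br7; three other methylene groups link it to N1.

B: What sits beyond the carbonyl?

A: An amide nitrogen with a fluorophenyl ring and a stereocentre that bears a methylphenyl ring and a cyclohexyl amide group. That part keeps all its bonds in this step.

B: Which bonds change, then?

A: The change drawn is a displacement of bromide by an amine of the same chain, which closes a ring. Two bonds change: N1-C3 forms and C3-Br7 breaks. The product holds a five-membered ring around a positively charged nitrogen, beside a bromide ion.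

B: How long are those two bonds at the saddle point, and how do they compare with the two sides of the step?

A: The computation shows a C3-Br7 distance of 1.95 Å at the reactant end of the path and N1-C3 measuring 1.53 Å at the product end. The saddle point shows an N1-C3 length of 2.02 Å and C3-Br7 at 2.54 Å at the saddle.

B: And the bonding at that geometry?

A: Here, bond orders are of Wiberg's kind, computed with GFN2-xTB. The calculation returns an N1-C3 bond order of 0.36 at the saddle and a C3-Br7 bond order of 0.51.

B: How high does the barrier lie?

A: The neural network potential OrbMol v2 yielded the energies and coordinates. For the energies, counting starts at the reactant-side minimum, in gas-phase free energy (298 K, 1 atm, low modes treated after Grimme), unless said otherwise. This step has a barrier of 26.1 kcal/mol. The path started from a single initial conformer.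

B: And where does the step finish?

A: It comes with a reaction energy of 6.8 kcal/mol between the path's two minima, with the products together as an ion pair. The potential imitates ωB97M-V/def2-TZVPD. The uphill reaction energy belongs to the gas phase. A polar solvent stabilises the ammonium and bromide ions, and there such a ring closure runs downhill.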